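`c1ccc([C:1]([CH:5]=[C:3]=[O:7])=[O:9])cc1.C[C:6]#[C:2]C`

Two new bonds have to be made, O9-C6 and C3-C2, and no bond is lost outright: `c1ccc([C:1]([CH:5]=[C:3]=[O:7])=[O:9])cc1.C[C:6]#[C:2]C>>C[c:6]1[o:9][c:1](-c2ccccc2)[cH:5][c:3](=[O:7])[c:2]1C`. The step drawn here, read from left to right, is a [4+2] cycloaddition of an alpha-oxoketene with an alkyne to a 4H-pyran-4-one.

What are the two molecules? On the left stands `[O:7]=[C:3]=[CH:5][C:1](=[O:9])c1ccccc1`. Its C1 carries the phenyl ring and is doubly bonded to O9, the ketone oxygen. C1 is also joined to C5, which bears one hydrogen and is doubly bonded to C3. C3 is doubly bonded in turn to O7, and this end of the molecule is the ketene. The partner is `C[C:6]#[C:2]C`, an alkyne with the triple bond C6-C2 and one methyl group on each of these two carbons.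

Which atoms meet? O9 bonds to C6, and C3, the ketene carbon that bears O7, bonds to C2. The chain O9, C1, C5, C3 and the pair C6, C2 make up the six atoms of the new ring.

What becomes of the bonds in between? With the ring written in alternating bonds, O9-C1 drops to a single bond, C1-C5 rises to a double bond, C5-C3 drops to a single bond, and C6-C2, triple in the alkyne, is a double bond. O7-C3 is drawn double on both sides.

What does each reacting atom bear in `C[c:6]1[o:9][c:1](-c2ccccc2)[cH:5][c:3](=[O:7])[c:2]1C`? C1 has its phenyl ring, C5 its hydrogen, C3 the carbonyl oxygen O7, and C6 and C2 a methyl group each, while O9 is the ring oxygen joining C1 and C6.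

Both barriers are electronic energies in the gas phase, counted from the separated molecules, on geometries from B3LYP-D3(BJ)/def2-SVP. This step's barrier is 13.5 kcal/mol at B3LYP-D3(BJ)/def2-SVP and 17.0 kcal/mol at B3LYP-D3(BJ)/def2-TZVP: it moves by +3.5 kcal/mol. Its class, 127 steps computed alike, has a median of +3.4 kcal/mol for that change, with eight of ten from +2.9 kcal/mol to +4.1 kcal/mol: this step lies inside that span. The barrier at B3LYP-D3(BJ)/def2-SVP with the class's median added came within 0.7 kcal/mol of the barrier at B3LYP-D3(BJ)/def2-TZVP in eight of ten or more of these steps: allow for as much on a next step of the class. For this step the sum is 16.9 kcal/mol and the barrier at B3LYP-D3(BJ)/def2-TZVP 17.0 kcal/mol: 0.1 kcal/mol apart, within the allowance; taken as it is, the barrier at B3LYP-D3(BJ)/def2-SVP misses that at B3LYP-D3(BJ)/def2-TZVP by 3.5 kcal/mol; this step is one of the 127 steps counted.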